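As drawn, `[H]/[N:2]=[C:3](\N[C:6](=C)[CH2:9][NH2:7])C(C)C` is an open chain: C3 bears an isopropyl group and is doubly bonded to N2, which carries one hydrogen; an unlabelled nitrogen, itself bearing one hydrogen, links C3 to C6; C6 bears a terminal methylene and the carbon C9; and C9, with two hydrogens of its own, bears the amino nitrogen N7, where H7 sits beside a second hydrogen. The reactant holds no ring, and no atom in the reactant or the products carries a formal charge as drawn. The whole step reads `[H]/[N:2]=[C:3](\N[C:6](=C)[CH2:9][NH2:7])C(C)C>>C=[C:6]1N[C:3]1(C(C)C)[NH2:2].[NH:7]=[CH2:9]`. It is taken here as one member of a class. A class means here the same pattern of bonds that form, break or change their order, between the same elements; its members are steps of two public data sets, computed anew. Two bonds form in this step, C3-C6 and N2-H7, and two break, C9-C6 and N7-H7. C3 and C6 stand on either side of the unlabelled nitrogen in the reactant, and C3-C6 joins them directly. C9-C6 breaks, and C9 and N7 stay joined as one unit. H7 passes from N7 to N2, while the other hydrogen on N7 stays where it is. C9-N7 rises to a double bond, and C3-N2 drops to a single bond. At the saddle point the reacting atoms C3, C6, C9, N7, H7 and N2 form a ring of six atoms. The isopropyl group and the terminal methylene stand outside the list of changing bonds. New in `C=[C:6]1N[C:3]1([NH2:2])C(C)C` is a three-membered ring of C3, C6 and the linking nitrogen, and C3 now bears an amino group built on N2. The other product is methanimine, `C=N`. The geometries come from B3LYP-D3(BJ)/def2-SVP; the barriers, electronic energies in the gas phase, count from the minimum at the reactant end of the path. At B3LYP/def2-SVP this step's barrier is 79.3 kcal/mol, at B3LYP-D3(BJ)/def2-SVP 78.6 kcal/mol: a move by -0.7 kcal/mol. For that change the class's median is -0.8 kcal/mol over 42 steps computed alike; eight of ten lie between -2.1 kcal/mol and +0.1 kcal/mol; this step lies inside that span. A next step of this class computed alike: its barrier at B3LYP/def2-SVP plus the class's median, give or take 1.3 kcal/mol, is what to expect at B3LYP-D3(BJ)/def2-SVP: it held in eight of ten or more of these steps. For this step too the sum came within the allowance: 78.5 kcal/mol, 0.1 kcal/mol from its barrier at B3LYP-D3(BJ)/def2-SVP; with nothing added the two barriers lie 0.7 kcal/mol apart; this step is one of the 42 steps counted.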